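`CC(=O)c1ccc([C:2]2=[C:9](Cl)[C:7](=[O:6])[C:5](=[O:10])[O:8]2)cc1>>CC(=O)c1ccc([C:2]([C:9](Cl)=[C:7]=[O:6])=[O:8])cc1.[C-:5]#[O+:10]`

`F[C:2]1=[C:9](Cl)[C:7](=[O:6])[C:5](=[O:10])[O:8]1>>[O+:10]#[C-:5].F[C:2](=[O:8])[C:9](Cl)=[C:7]=[O:6]`

Taken from left to right as drawn, the one reaction is a loss of carbon monoxide from a furan-2,3-dione to an alpha-oxoketene and so is the other.

The 4-acetylphenyl member and the fluoro member start from the same five-membered ring, which holds one ring oxygen, a chlorine and two neighbouring carbonyl groups. Round the ring, C2 is double-bonded to C9, C9 carries the chlorine, C7 carries O6 as a carbonyl, C5 carries O10 as a carbonyl, and O8 links C5 back to C2. Each right-hand side holds two molecules: carbon monoxide, made up of C5 and O10, and an open chain in which C2 is a carbonyl carbon and C9, C7 and O6 make up the ketene. In both reactions O8-C5 breaks and C5-C7 breaks. O8-C2 rises to a double bond, C7-C9 rises to a double bond, and C9-C2 drops to a single bond. C5-O10 is drawn double on the left and triple on the right. The one group that changes sits on C2, itself an atom whose bonds change, and it sits there on both sides of each reaction. In the 4-acetylphenyl member, a benzene ring is joined to C2 through one of its carbons, and the acetyl group stands further off, on the opposite carbon of that benzene ring. In the fluoro member, a fluorine atom is bonded directly to C2.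

The reaction energies compared come from the single level B3LYP-D3(BJ)/def2-SVP, for the gas phase; the same structures, optimised at B3LYP-D3(BJ)/def2-SVP, are used for both kinds of energy, and the harmonic frequencies come from that level; both reaction energies are defined alike: the difference between the separate, relaxed molecules of the two sides, with the left-hand side subtracted; lower means more negative or less positive, and a lower member is named only where the two differ by more than 1.0 kcal/mol; the zero-point-corrected energy of a molecule is its electronic energy together with what its harmonic vibrations hold at absolute zero.

The 4-acetylphenyl member has a reaction energy of 28.8 kcal/mol in electronic energy, the fluoro member one of 8.6 kcal/mol; the fluoro member's reaction energy is the lower of the two, by 20.2 kcal/mol.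

Taken in the zero-point-corrected energy, the reaction energy is 24.6 kcal/mol in the 4-acetylphenyl member's case and 4.8 kcal/mol in the fluoro member's: the fluoro member is lower in reaction energy by 19.8 kcal/mol.

The difference, the fluoro member's reaction energy less the 4-acetylphenyl member's, is itself a reaction energy: that of a formal exchange, the fluoro member's reaction run forwards and the 4-acetylphenyl member's run backwards.

On going from electronic energy to the zero-point-corrected energy the reaction energy of the 4-acetylphenyl member shifts by -4.2 kcal/mol, the one of the fluoro member by -3.8 kcal/mol; that takes the difference from -20.2 kcal/mol to -19.8 kcal/mol: a change of 0.4 kcal/mol.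

Within the class (341 counted pairs from 235 reactions), the median shift of a reaction energy is 4.3 kcal/mol in size, the median change of a difference 0.1 kcal/mol; eight in ten differences change by 0.2 kcal/mol or less; of 196 pairs with a lower member in electronic energy, that member is still the lower in the zero-point-corrected energy in 193, the other one in none, and the call is too close in 3; this pair was itself counted.

Given a further pair from this class, take the difference in the zero-point-corrected energy to be its value in electronic energy: within 0.2 kcal/mol of that value eight times out of ten; of the 196 ranked pairs the ranking survives in 193; single reaction energies are shifted at least twice as much, 4.3 kcal/mol against 0.1 kcal/mol in the median; whether the harmonic treatment is right in itself, these counts do not say.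

This pair: a change of 0.4 kcal/mol in the difference, outside the 0.2 kcal/mol that covers eight pairs in ten; and the fluoro member keeps the lower reaction energy from electronic energy to the zero-point-corrected energy.

How often such an estimate holds was counted on some computed cases of the class; for further cases it may hold less often.

B3LYP-D3(BJ)/def2-SVP puts the electronic reaction energies too high: on the same geometries ωB97M-V/def2-TZVP gives +20.1 kcal/mol for the 4-acetylphenyl member and +2.3 kcal/mol for the fluoro member.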